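Exam question: what does "the barrier" of the step below mean, given that one saddle point can be quoted as several numbers?

The structures as drawn are `c1c(c2[n:9]ccc(c2cc1)Cl)CN1C[C@H](O)[C@@H]([C@H]1CO)O.[CH3:6][Br:4]>>O[C@@H]1[C@@H]([C@H](N(Cc2c3[n+:9](ccc(Cl)c3ccc2)[CH3:6])C1)CO)O.[Br-:4]`. The substrate holds two fused six-membered rings, and one of these contains a ring nitrogen. N9 is that nitrogen: it carries no hydrogen, and its two neighbours are a ring carbon bearing hydrogen and a fusion carbon. The chlorine sits on the ring carbon opposite N9. The ring carbon beside that fusion carbon bears a methylene group, which links to the nitrogen of a five-membered ring with two hydroxyl groups and a hydroxymethyl group. In the bromomethane, C6 carries three hydrogens and Br4. Between the two sides N9-C6 forms and C6-Br4 breaks; in the product N9 bears a formal positive charge and Br4 is a bromide anion.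

The step is a displacement of halide from an alkyl halide by the ring nitrogen of a pyridine-type ring.

How high is the saddle point? In which kind of energy, and counted from which zero? To fix the convention, the zero is the isolated molecules, with gas-phase electronic energy, if nothing else is said. A neural network potential named OrbMol v2 supplied coordinates and energies. The calculation assigns the step a barrier of 31.2 kcal/mol above the separate molecules, in electronic energy. The path was traced from one starting conformer.

Now the kind of energy. The treatment of low modes after Grimme gives each vibration an entropy between that of a harmonic oscillator and that of a free rotor, the softer the vibration the closer to the rotor, while zero-point energy and enthalpy stay harmonic. On the scale of free energy (Grimme's treatment of low modes, 1 atm and 298 K), the barrier from the separated molecules lies 14.0 kcal/mol higher than in electronic energy. The same saddle point then carries a barrier of 45.2 kcal/mol above the separated molecules, in free energy.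

Next, the zero. Two partners offer two places to count from. From the complex of the two partners the electronic barrier is 5.3 kcal/mol higher than from the isolated molecules. The second zero gives a barrier of 36.5 kcal/mol above the partners' complex, in electronic energy. Its free-energy counterpart is a barrier of 39.2 kcal/mol above the complex of the two partners, in free energy. The potential approximates ωB97M-V in def2-TZVPD.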